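`CC[C@@]1(c2ccccc2Cl)CCCC[C:2]1=[O:5].[IrH+:1]<-1<-2<-3<-4<-5([N:6](CC[NH2:4]1)S(=O)(=O)C)<-[cH]1[cH]5[cH]4[cH]3[cH-]12`

The cyclohexane ring keeps its ethyl and its chlorophenyl group on both sides of this step. Iridium keeps its ring and its two nitrogens. The mesyl group stays on N6. I want the part that moves. Here are the ketone and the iridium hydride complex: `CC[C@@]1(c2ccccc2Cl)CCCC[C:2]1=[O:5].[IrH+:1]<-1<-2<-3<-4<-5([N:6](CC[NH2:4]1)S(=O)(=O)C)<-[cH]1[cH]5[cH]4[cH]3[cH-]12>>CC[C@@]1(c2ccccc2Cl)CCCC[C@@H:2]1[OH:5].[Ir+:1]1<-2<-3<-4<-5(<-[cH]6[cH]5[cH-]2[cH]4[cH]63)[N:6](S(=O)(C)=O)CC[NH:4]1`. A neural network potential named OrbMol v2 produced geometries and energies. I read the drawing first. An arrow in the drawing marks a ligand atom that lends electrons to the metal, and neighbouring carbons with arrows are held side-on as one unit. I look at the metal now. The ligands on Ir1 at the start include cyclopentadienyl and a mesylated ethylenediamine. H1 sits on Ir1. H4 sits on N4. C2 and O5 make up the carbonyl of the ketone. The whole is neutral, as the charges drawn on the metal and on its ring cancel. The two drawn molecules make up a single complex at the start and at the end. I name the event. The change drawn is a transfer of two hydrogens, one from iridium and one from nitrogen, to a carbonyl group. As drawn, C2-H1 and O5-H4 form while Ir1-H1 and N4-H4 break.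

The forecaster saw the drawing, the kind of step, the method and a note on the starting form, and no number. The forecaster reasoned that the cyclopentadienyl ring and the chelate made the hydride electron-rich, while the unmethylated ring and the mesyl group held that push back, leaving H4 fairly acidic and H1 moderately hydridic. It expected a concerted, asynchronous transfer outside the metal's coordination sphere, with H1 moving to C2 first while O5 pulled on H4 through a hydrogen bond already present in the starting complex. It judged the ketone a poor partner, as C2 sits beside a quaternary carbon bearing ethyl and a bulky chlorophenyl group, which crowded the approach and left the carbonyl weakly activated. From this it expected a barrier a little above that of an unhindered ketone and a somewhat late saddle point, with only the pre-formed hydrogen bond to ease the developing charge separation. For the energy change it weighed the new carbon-hydrogen and oxygen-hydrogen bonds against the lost carbonyl pi bond and the metal-hydride and nitrogen-hydrogen bonds. It reasoned that the amido metal, unsaturated but fed by its nitrogen lone pair, and an alcohol still hydrogen-bonded to it left the step slightly uphill. It pictured the saddle point with the new carbon-hydrogen bond partly made and the iridium-hydrogen bond clearly stretched.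

I turn to the lengths, starting with the hydride. Ir1-H1 is 1.57 Å at the outset and 1.87 Å at the top. The forecast of 1.75 Å for Ir1-H1 at the saddle point was 0.12 Å too short. Then the carbon that takes it. C2-H1 is 1.26 Å at the top and 1.10 Å at the finish. The guess for C2-H1 at the transition state, 1.50 Å, proved 0.24 Å too long. The proton comes next. N4-H4 passes from 1.02 Å at the outset to 1.23 Å at the top. At the finish O5-H4 reads 0.97 Å. The angle N4-H4-O5 measures 164° at the top. The saddle-point length of O5-H4 is left out, as the method fixes it less well. I put the two hydrogens together. The hydride still bridges metal and carbon at the transition state, nearer to carbon, while the proton is on the move. The carbonyl now. At the outset O5-C2 is 1.22 Å, at the top 1.33 Å, at the finish 1.43 Å. The two nitrogens on the metal come last. At the top Ir1-N4 is 2.08 Å; it is 2.14 Å at the outset and 1.92 Å at the finish. Ir1-N6 passes from 2.12 Å through 2.08 Å at the top to 2.03 Å.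

Energies are what I want now. OrbMol v2 approximates ωB97M-V/def2-TZVPD, and a small network taught at this level on like steps corrected the electronic energies. Zero-point energy is missing from the electronic energies, while a hydrogen moves in this step. Gas-phase electronic energy is meant, measured from the first minimum. I reach a saddle point 23.9 kcal/mol above the start. Only one starting arrangement and conformer of the partners was followed. The guess for the barrier, 12.0 kcal/mol, ended up 11.9 kcal/mol too low. The end lies 10.5 kcal/mol above the start. I also note 13.4 kcal/mol for the reverse step. For end minus start the guess came to 4.0 kcal/mol, 6.5 kcal/mol too low.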